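At the reactant end two molecules lie side by side with all their bonds as drawn. One is `N#C[C:6]#[N+:9][O-:4]`: a cyano group on C6, a triple bond from C6 to the positively charged N9, and the negatively charged O4 at the far end. The other is `O=C1C=CC(=O)[CH:2]=[C:1]1F`, a six-membered ring with two carbonyl groups and two double bonds between ring carbons. One of these double bonds joins C1, which carries the fluorine, to C2, which carries a hydrogen.

The product is `N#C[C:6]1=[N:9][O:4][C@H:2]2C(=O)C=CC(=O)[C@@:1]12F`. Reading it against the reactants tells which bonds are involved. C6-C1 forms and O4-C2 forms, and a new ring of five atoms is closed onto the old six-membered one. C6-N9 drops to a double bond and C1-C2 drops to a single bond. C1 keeps its fluorine and C2 keeps its hydrogen. The second double bond of the ring and both carbonyl groups are drawn the same on both sides.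

The reacting atoms at the saddle point are C6, N9, O4, C2 and C1, a ring of five atoms. Three things are open. How many stages does the path have? Where on it does the transition state lie? How high is the barrier?

Two conventions come before any number: bond orders are Wiberg bond orders in the IAO basis, and what follows is electronic energy at B3LYP-D3(BJ)/def2-SVP in the gas phase wherever nothing else is named, with each barrier counted from the complex of the two partners.

What to look at near the start of the stretch is the two gaps between the partners, from C6 to C1 and from O4 to C2. In the calculation, at 5% of the stretch of the path in which the bonds change the electronic energy at B3LYP-D3(BJ)/def2-SVP in the gas phase is 11.5 kcal/mol above the complex of the two partners, with C6-C1 at 2.48 Å (bond order 0.07), O4-C2 at 2.50 Å (0.06).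

Next comes the question of stages. Is there a resting place between the closing of one gap and the closing of the other? According to the computed path, the path runs in one stage.

Where is the top? The same two distances are the things to watch there, and at 35% of the stretch of the path in which the bonds change the electronic energy at B3LYP-D3(BJ)/def2-SVP in the gas phase is 18.7 kcal/mol above the complex of the two partners, with C6-C1 at 2.13 Å (bond order 0.32), O4-C2 at 2.26 Å (0.24). As for its position, judged by how far the bond changes have come, the transition state is early.

How high is that top when it is taken as a barrier? The optimised saddle point corresponds to a barrier in electronic energy above the complex of the two partners at B3LYP-D3(BJ)/def2-SVP in the gas phase that comes to 18.7 kcal/mol. A single-point energy on the same geometry yields a barrier in electronic energy above the complex of the two partners at ωB97M-V/def2-TZVP//B3LYP-D3(BJ)/def2-SVP in the gas phase that comes to 20.2 kcal/mol.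

How far along the stretch does each new bond reach the midpoint of its change? For the carbon-carbon bond, C6-C1 is half changed at 45% of the stretch of the path in which the bonds change. For the oxygen-carbon bond, O4-C2 is half changed at 55% of that stretch.

What remains is the product end, where the five-membered ring stands closed as drawn and the two new bonds can be read again: at 98% of the stretch of the path in which the bonds change the electronic energy at B3LYP-D3(BJ)/def2-SVP in the gas phase is 16.5 kcal/mol below the complex of the two partners, with C6-C1 at 1.55 Å (bond order 0.91), O4-C2 at 1.62 Å (0.82).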